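`CC(=O)[C:1]#[N+:6][O-:5].CS[C:7]#[C:4]C`

C1-C7 and O5-C4 are the two bonds to be made in `CC(=O)[C:1]#[N+:6][O-:5].CS[C:7]#[C:4]C>>CS[c:7]1[c:1](C(C)=O)[n:6][o:5][c:4]1C`, and no bond between two atoms is gone on the product side.

The step drawn here, read from left to right, is a 1,3-dipolar cycloaddition of a nitrile oxide to an alkyne.

What is the molecule on the left? It is the nitrile oxide `CC(=O)[C:1]#[N+:6][O-:5]`, a chain of C1, N6 and O5. C1 is joined to N6 by a triple bond, N6 bears a formal positive charge, and O5, singly bound to N6, bears a formal negative charge. An acetyl group stands on C1.

What is its partner? It is the alkyne `C[C:4]#[C:7]SC`, whose triple bond joins C7 and C4. A methylthio group, attached through its sulfur, stands on C7, and a methyl group stands on C4.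

What is on the right? The product `CS[c:7]1[c:1](C(C)=O)[n:6][o:5][c:4]1C` is an isoxazole, a five-membered ring of C1, N6, O5, C4 and C7 that carries no formal charges. C1-N6 and C7-C4, each triple on the left, are ring bonds here, double in the alternating drawing of the ring.

Which ends meet? The new C1-C7 bond joins the acetyl-bearing carbon to the sulfur-bearing carbon, and the new O5-C4 bond puts the oxygen on the methyl-bearing carbon.

A reaction energy is the difference between the separate, relaxed molecules of the two sides; all energies are electronic energies in the gas phase; the geometries come from B3LYP-D3(BJ)/def2-SVP and stay the same at both levels.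

From B3LYP-D3(BJ)/def2-SVP to B3LYP-D3(BJ)/def2-TZVP this step's reaction energy goes from -84.0 kcal/mol to -77.1 kcal/mol; that is a shift of +6.9 kcal/mol.

Over 231 counted steps of this class, the shift has its median at +6.5 kcal/mol; +5.4 kcal/mol to +7.7 kcal/mol holds eight of ten; among those counted, this step lies inside that span.

As to a further step of the class, add 6.5 kcal/mol to its reaction energy at B3LYP-D3(BJ)/def2-SVP to estimate the one at B3LYP-D3(BJ)/def2-TZVP, give or take 1.2 kcal/mol (how far the span above reaches from its median); what the margin covers is the shift's spread among the counted steps, not the error of either level.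

On this step: -84.0 kcal/mol plus 6.5 kcal/mol gives -77.5 kcal/mol, where B3LYP-D3(BJ)/def2-TZVP gives -77.1 kcal/mol; the difference, 0.4 kcal/mol, is inside the margin. On the same geometries the more reliable ωB97M-V/def2-TZVP gives this step a reaction energy of -87.8 kcal/mol.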